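A: The forecaster had the drawn structures and the bonds that change in front of it. It saw no energy, no length and no bond order from the calculation. The step as drawn is `c1ccccc1[C@H]1C[C@]2(N(C)C)C[C@@H]([C@H]1[C@@H](c1ccccc1)C2)[N:4](CN1CCCC1)CCC[CH2:5][Br:9]>>N1(CCCC1)C[N+:4]1([C@@H]2[C@H]3[C@@H](c4ccccc4)C[C@](N(C)C)(C[C@@H]3c3ccccc3)C2)CCC[CH2:5]1.[Br-:9]`

B: What can anyone read off those structures?

A: In kind, the step is a displacement of bromide by an amine of the same chain, which closes a ring. N4 carries a chain of four carbons, and the last of these, C5, bears Br9. N4-C5 forms and C5-Br9 breaks. The new ring of the product holds five atoms, and the neutral reactant gives a cation and bromide.

B: How did the forecaster approach the barrier?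

A: It reasoned that two opposite charges would be growing apart with little to help them. The forecaster thought the only aid would be the attraction between the departing bromide and the developing ammonium centre. The tether should hold C5 close to N4 and keep the free energy penalty of closure small.

B: What about the groups on N4?

A: The forecaster thought the ring carbon and the aminomethyl arm on N4 would raise the barrier a little. It supposed, probably wrongly, that the pyrrolidine nitrogen should donate electron density through the shared methylene and make N4 a better donor; across that saturated carbon, the nitrogen's inductive pull tends to make N4 a poorer one.

B: And the look of the transition state?

A: The forecaster expected it to be fairly late, with the carbon-bromine bond strongly stretched. It reasoned that this late character would leave the forming bond well developed.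

B: Then to the calculation. What stands behind its numbers?

A: The neural network potential OrbMol v2 supplied both geometries and energies. Barriers start from the minimum at the start of the path, as gas-phase free energy (low modes treated after Grimme, at 298 K and 1 atm), save where noted.

B: How high is the climb?

A: The calculation gives a barrier that comes to 28.7 kcal/mol. The blind forecast of 24.0 kcal/mol for the barrier lies 4.7 kcal/mol under the calculated value. The path was followed from one starting conformer.

B: And the balance of the step?

A: The two sides differ by a reaction energy of -2.6 kcal/mol from the first minimum to the last, where the products lie together as an ion pair.

B: Next, the saddle point itself.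

A: The bond orders are Wiberg's, computed with GFN2-xTB. Its two changing bonds show a bond order of 0.30 for N4-C5 at the transition state and a bond order of 0.57 for C5-Br9. By these bond orders, the transition state lies earlier than the forecaster expected.

B: Now the carbon-bromine bond.

A: The optimised structures have C5-Br9 measuring 1.95 Å at the start of the path and C5-Br9 measuring 2.48 Å at the transition state. The guess of 2.55 Å for C5-Br9 is 0.07 Å longer than the calculated value.

B: And the new bond, N4-C5?

A: The computed geometries show N4-C5 of length 1.52 Å at the product end and N4-C5 measuring 2.08 Å in the transition state. The forecast of 2.08 Å for N4-C5 is exactly the calculated value. The potential was trained to match ωB97M-V/def2-TZVPD.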